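`C[N:2]=[N+:8]=[N-:1].Fc1cc(F)cc([C:3]#[N:6])c1`

One position varies in this case, the group on C3, and four groups are tried there: 3,5-difluorophenyl, oxazol-2-yl, methoxymethyl and 1,3-dioxolan-2-yl. What do you have to work with? The partner that stays the same is `C[N:2]=[N+:8]=[N-:1]`, a chain of three nitrogens, N2, N8 and N1, with a methyl group on N2. The partner that varies carries a cyano group, C3 triple-bonded to N6. In the order of the groups you just heard, you have `Fc1cc(F)cc([C:3]#[N:6])c1`, `c1coc([C:3]#[N:6])n1`, `COC[C:3]#[N:6]` and `C1COC([C:3]#[N:6])O1`.

Here is the 3,5-difluorophenyl member as drawn: `C[N:2]=[N+:8]=[N-:1].Fc1cc(F)cc([C:3]#[N:6])c1>>C[n:2]1[n:8][n:1][n:6][c:3]1-c1cc(F)cc(F)c1`. Which bonds have to form? Read the labels from one side of the arrow to the other. N2 ends up joined to C3, and N1 ends up joined to N6. That gives you two new bonds, N2-C3 and N1-N6, and they close a ring of five atoms: N2, N8, N1, N6 and C3. Nothing leaves, and every atom of the two reactants stands in the product. The methyl group stays on N2 and the varied group stays on C3, so these two end up on neighbouring ring atoms. All four members form the same two bonds.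

Where does the variation sit relative to the reacting atoms? Each group is joined to C3 through one carbon atom, so the change stands right beside the atoms that react. How do the four sort as drawn? Look at that attached carbon. In the 3,5-difluorophenyl and oxazol-2-yl members it is a ring carbon of an unsaturated ring, drawn with a double bond. In the methoxymethyl and 1,3-dioxolan-2-yl members it is a saturated carbon bearing hydrogen and oxygen. Now look at its neighbours. The oxazol-2-yl ring puts one oxygen and one nitrogen directly on the attached carbon, the 1,3-dioxolan-2-yl ring puts two oxygens there, and the methoxymethyl chain puts one oxygen there. The 3,5-difluorophenyl ring has carbons alone around it, and its two fluorines stand on ring carbons that are not bonded to the attached carbon. You can also sort by ring size: six ring atoms in 3,5-difluorophenyl, five in oxazol-2-yl and in 1,3-dioxolan-2-yl, and no ring at all in methoxymethyl.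

So three questions are open. How high is the climb from the separated molecules to the saddle point? What goes along with it from member to member? And what do the lengths and charges look like at the saddle point?

A word on convention comes before any energy: energies are given in electronic energy at ωB97M-V/def2-TZVP//B3LYP-D3(BJ)/def2-SVP in the gas phase and a barrier is counted from the separated molecules, unless something else is named. How high is the climb, then? In rising order of the barrier in electronic energy above the separated molecules at ωB97M-V/def2-TZVP//B3LYP-D3(BJ)/def2-SVP in the gas phase: the oxazol-2-yl member, 20.3 kcal/mol; the 1,3-dioxolan-2-yl member, 21.7 kcal/mol, and the methoxymethyl member, 22.6 kcal/mol, about the same; the 3,5-difluorophenyl member, 24.2 kcal/mol. How wide is that spread? The calculation finds a range of 3.9 kcal/mol between the lowest and the highest value of the barrier in electronic energy above the separated molecules at ωB97M-V/def2-TZVP//B3LYP-D3(BJ)/def2-SVP in the gas phase in the series. Beside it stands a range of 4.8 kcal/mol between the lowest and the highest value of the barrier in electronic energy above the separated molecules at B3LYP-D3(BJ)/def2-SVP in the gas phase in the series.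

Let us take the other quantities one at a time. The climb describes one part of the path, and now you want the energy of the whole step, from the two reactants to the finished ring. In rising order of the reaction energy in electronic energy between the separate, relaxed molecules of the two sides at ωB97M-V/def2-TZVP//B3LYP-D3(BJ)/def2-SVP in the gas phase: the oxazol-2-yl member, -40.7 kcal/mol; the 1,3-dioxolan-2-yl member, -37.0 kcal/mol, and the methoxymethyl member, -36.6 kcal/mol, about the same; the 3,5-difluorophenyl member, -34.8 kcal/mol. Does the reaction energy go along with the barrier here? Among the four members, in every pair that differs in both, the lower barrier in electronic energy above the separated molecules at ωB97M-V/def2-TZVP//B3LYP-D3(BJ)/def2-SVP in the gas phase goes with the lower reaction energy between the separate, relaxed molecules of the two sides. Turn now to the saddle point itself.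

For the numbers that come next, charges are IAO charges and bond orders are Wiberg bond orders in the IAO basis, at B3LYP-D3(BJ)/def2-SVP. Where on the path does the saddle point stand? The transition state is early in all four members.

Now the two new bonds, one at a time. Take N1-N6, which joins the end nitrogen of the azide chain to the nitrogen of the cyano group. What length does it have in each member? In rising order of the length of N1-N6 at the transition state: the 3,5-difluorophenyl member, 2.10 Å; the methoxymethyl member, 2.14 Å, and the oxazol-2-yl member, 2.15 Å, and the 1,3-dioxolan-2-yl member, 2.16 Å, about the same. And N2-C3, which joins the methyl-bearing nitrogen to the carbon with the varied group? With the two unsaturated groups, the optimised structures have N2-C3 measuring 1.93 Å at the transition state of the 3,5-difluorophenyl member and N2-C3 measuring 1.92 Å at the transition state of the oxazol-2-yl member. With the two saturated groups, you read N2-C3 measuring 1.92 Å at the transition state of the methoxymethyl member and N2-C3 measuring 1.90 Å at the transition state of the 1,3-dioxolan-2-yl member.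

What about charge? Start at C3, the atom that carries the varied group. With the two unsaturated groups you find a charge of 0.13 e on C3 at the transition state of the 3,5-difluorophenyl member and a charge of 0.11 e on C3 at the transition state of the oxazol-2-yl member. With the two saturated groups you find a charge of 0.11 e on C3 at the transition state of the methoxymethyl member and a charge of 0.09 e on C3 at the transition state of the 1,3-dioxolan-2-yl member. And at N2, the other end of that new bond? The unsaturated pair has a charge of -0.19 e on N2 at the transition state of the 3,5-difluorophenyl member and a charge of -0.16 e on N2 at the transition state of the oxazol-2-yl member. The saturated pair has a charge of -0.18 e on N2 at the transition state of the methoxymethyl member and a charge of -0.18 e on N2 at the transition state of the 1,3-dioxolan-2-yl member. One atom remains, N6, the partner of C3 in the cyano group. What does it carry? The unsaturated pair shows a charge of -0.27 e on N6 at the transition state of the 3,5-difluorophenyl member and a charge of -0.26 e on N6 at the transition state of the oxazol-2-yl member. The saturated pair shows a charge of -0.28 e on N6 at the transition state of the methoxymethyl member and a charge of -0.28 e on N6 at the transition state of the 1,3-dioxolan-2-yl member.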